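Student: If a paper quotes one barrier for this cycloaddition, how does that number depend on the level it was taken at?

Tutor: Let us begin with the bonds. In `N#CC[N:6]=[N+:2]=[N-:4].CC[C:5]#[C:3]C>>CC[c:5]1[n:6](CC#N)[n:2][n:4][c:3]1C` the azide `N#CC[N:6]=[N+:2]=[N-:4]` meets the alkyne `C[C:3]#[C:5]CC`. N6-C5 forms and N4-C3 forms. N6 is the azide nitrogen that carries the cyanomethyl group, and N4 is the terminal nitrogen at the other end of the azide. C5 is the alkyne carbon with the ethyl group, and C3 is the one with the methyl group. With both new bonds in place, N6, N2, N4, C3 and C5 make up the five-membered ring drawn in the product `CC[c:5]1[c:3](C)[n:4][n:2][n:6]1CC#N`. N2 sits between the two nitrogens that bond to carbon and makes no new bond itself.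

Now to the way the energies were obtained. The saddle point and the minima on both sides of it were optimised at B3LYP-D3(BJ)/def2-SVP in the gas phase. Every other level you will hear about is a single point on those structures. Before any energy appears we need a convention: energies are given in electronic energy at B3LYP-D3(BJ)/def2-SVP in the gas phase, unless something else is named, and a barrier is counted from the complex of the two partners.

What is open, then? How does the barrier respond when the same structures are evaluated at a level with another basis set and no dispersion term? What happens when the dispersion term is kept and the basis set alone is exchanged? And what does a level with another functional and another basis set do?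

I take the shifts in that order, each counted from the geometry's own level. For the plain variant, in electronic energy in the gas phase, the change from B3LYP-D3(BJ)/def2-SVP to B3LYP/6-31G(d)//B3LYP-D3(BJ)/def2-SVP moves the barrier, counted from the complex of the two partners, by 0.0 kcal/mol, which counts as about the same. With the dispersion term kept, in electronic energy in the gas phase, the change from B3LYP-D3(BJ)/def2-SVP to B3LYP-D3(BJ)/6-31G(d)//B3LYP-D3(BJ)/def2-SVP lowers the barrier, counted from the complex of the two partners, by 1.5 kcal/mol. For the remaining level, in electronic energy in the gas phase, the change from B3LYP-D3(BJ)/def2-SVP to M06-2X/6-311+G(d,p)//B3LYP-D3(BJ)/def2-SVP raises the barrier, counted from the complex of the two partners, by 4.9 kcal/mol.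

So much for the shifts; you asked about the number a paper prints, and that is the barrier itself. Here they stand side by side: with the saddle point and the minima on both sides kept as optimised at B3LYP-D3(BJ)/def2-SVP, the barrier in electronic energy above the complex of the two partners in the gas phase comes to 19.2 kcal/mol at B3LYP-D3(BJ)/def2-SVP, 19.2 kcal/mol at B3LYP/6-31G(d), 17.7 kcal/mol at B3LYP-D3(BJ)/6-31G(d) and 24.1 kcal/mol at M06-2X/6-311+G(d,p).

The other quantity such a paper quotes is the energy of the whole step, from one minimum to the other. The geometry's own level yields a reaction energy in electronic energy between the minima at the two ends of the path at B3LYP-D3(BJ)/def2-SVP in the gas phase that comes to -66.8 kcal/mol. Next in the order of levels comes a reaction energy in electronic energy between the minima at the two ends of the path at B3LYP/6-31G(d)//B3LYP-D3(BJ)/def2-SVP in the gas phase that comes to -65.0 kcal/mol. With the dispersion term, the calculation finds a reaction energy in electronic energy between the minima at the two ends of the path at B3LYP-D3(BJ)/6-31G(d)//B3LYP-D3(BJ)/def2-SVP in the gas phase that comes to -68.0 kcal/mol. The remaining single points give a reaction energy in electronic energy between the minima at the two ends of the path at M06-2X/6-311+G(d,p)//B3LYP-D3(BJ)/def2-SVP in the gas phase that comes to -67.4 kcal/mol.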